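Take the reaction as drawn and start with the groups that sit on the reacting atoms: `CC/[CH:2]=[CH:9]/C(=[OH+])[C:7](F)=[CH2:1]>>CC[C@H:2]1[CH2:1][C+:7](F)C(O)=[CH:9]1`. The step drawn here, read from left to right, is a Nazarov cyclisation.

What hangs on each end of the chain? At one end stands C1, a bare methylene carbon, doubly bonded to C7, and C7 carries a fluorine atom. At the other end stands C2, which carries an ethyl group and one hydrogen and is doubly bonded to C9. C9 carries one hydrogen. Between C7 and C9 sits one unlabelled carbon, bonded to both, and its third partner is an oxygen, joined by a double bond and bearing a hydrogen. That oxygen holds the formal positive charge of the reactant, so you are looking at a cation: a protonated ketone with an alkene on each side of the carbonyl carbon.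

Which bonds change? Walk along the chain and you count five carbons in a row: C1, C7, the oxygen-bearing carbon, C9 and C2. The two ends of that chain are the atoms that meet. C1-C2 forms. C1-C7 drops to a single bond, and C9-C2 drops to a single bond.

What is new in the product? A five-membered ring of carbons, closed by C1-C2. C1 keeps its two hydrogens as a ring methylene. C2 bears its ethyl group and hydrogen at a centre drawn with one definite configuration. C7 keeps its fluorine and now holds the formal positive charge. The oxygen-bearing carbon now has a hydroxyl group and a double bond to C9.

The geometries come from B3LYP-D3(BJ)/def2-SVP; the barriers, electronic energies in the gas phase, count from the reactant at its lowest located minimum. This step's barrier reads 23.3 kcal/mol at B3LYP-D3(BJ)/def2-SVP and 21.4 kcal/mol at ωB97M-V/def2-TZVP, a move by -1.9 kcal/mol. In its class, 73 steps computed alike, the same change comes to -1.3 kcal/mol in the median and to between -3.7 kcal/mol and +0.2 kcal/mol in eight of ten: this step lies inside that span. Add the class's median to a barrier at B3LYP-D3(BJ)/def2-SVP: in eight of ten or more of these steps the sum lay within 2.4 kcal/mol of the barrier at ωB97M-V/def2-TZVP; on a next step of the class allow for as much. On this step itself 23.3 kcal/mol with the median added gives 22.0 kcal/mol, 0.6 kcal/mol from the 21.4 kcal/mol at ωB97M-V/def2-TZVP: within that allowance; without the median added the miss is 1.9 kcal/mol; this step is one of the 73 steps counted.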